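A: Begin with what the forecaster could see. It had the drawn reactant `C[N:6](C[C:8](O)=[O:5])[CH3:9]`, the drawn product `C[N:6]1C[C:8]1(O)[O:5][CH3:9]`, and the list of bonds that change. It had no geometry of the saddle point and no energy.

B: Then read me the structures as drawn.

A: In the reactant N6 carries two methyl groups, one of them C9, and a methylene group that joins it to the acid carbon C8. O5 is the doubly bonded oxygen on C8. In the product N6, the methylene carbon and C8 make a three-membered ring, and C9 sits on O5.

B: Which bonds change, then?

A: N6-C8 forms and C9-O5 forms. C9-N6 breaks. C8-O5 drops to a single bond. The reacting atoms N6, C8, O5 and C9 make a ring of four atoms at the transition state.

B: What did the forecaster make of that?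

A: The forecaster reasoned that nothing in the reactant pushes toward this product. It thought the amine a middling nucleophile, and it thought the acid carbon a weak electrophile. It reasoned that the carbonyl oxygen should attack a saturated methyl carbon poorly. The forecaster also expected the small ring and the lost carbonyl conjugation to make the product costly, so it expected a very large barrier.

B: And the shape of the transition state?

A: The forecaster argued that the ring closure must happen for the product to exist, and that C8 would have to pyramidalise a good deal. It therefore expected a late transition state. N6-C8 should be largely formed there, in its view, while C9-O5 should still be stretched. The forecaster pictured the methyl group held between nitrogen and oxygen.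

B: Now the geometry.

A: The calculation gives 1.50 Å for N6-C8 and 2.12 Å for C9-O5 and 2.13 Å for C9-N6 at the transition state.

B: Lengths are one thing. How far has each bond changed?

A: A word on the scheme: the charges are IAO charges and the bond orders are of Wiberg's kind, in the IAO basis, at B3LYP-D3(BJ)/def2-SVP on the data set's geometries. The saddle point shows a bond order of 0.80 for N6-C8 at the transition state and a bond order of 0.41 for C9-O5. The breaking bond shows a bond order of 0.44 for C9-N6, and the carbonyl bond shows a bond order of 1.19 for C8-O5.

B: As shares of the whole change?

A: On the ring closure and the new bond to oxygen: N6-C8 stands at 81% of its change in bond order, and C9-O5 stands at 43% of its change in bond order. On the breaking bond: C9-N6 stands at 57% of its change in bond order. On average the three forming and breaking bonds stand at 60% of their change in bond order.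

B: And the two forming bonds set side by side?

A: At the transition state, C9-O5 is less advanced than N6-C8.

B: Where does the charge sit?

A: The calculation puts a charge of 0.51 e on C8 at the transition state and a charge of -0.58 e on O5. The methyl carbon and the nitrogen show a charge of -0.21 e on C9 and a charge of -0.21 e on N6.

B: Before any energy, tell me the convention.

A: On the convention: barriers are counted from the reactant as the data set optimised it on its own; unless something else is named they are given in electronic energy, in the gas phase, at B3LYP-D3/TZVP. The saddle point and the energies, at B3LYP-D3/TZVP, come from the RGD1 data set, which assigned the saddle point to this reaction with a trained classifier and reports no path followed from it at a DFT level; ours, on the data set's geometries, are the bond orders and charges, at B3LYP-D3(BJ)/def2-SVP.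

B: How high is the barrier?

A: The calculation gives a barrier in electronic energy at B3LYP-D3/TZVP in the gas phase (above the reactant as the data set optimised it on its own) that comes to 104.9 kcal/mol.

B: And the two sides against each other?

A: The calculation gives a 44.3 kcal/mol reaction energy in electronic energy at B3LYP-D3/TZVP in the gas phase (between the molecules of the two sides, each as the data set optimised it on its own). For the way back it gives a 60.6 kcal/mol reverse barrier in electronic energy at B3LYP-D3/TZVP in the gas phase (above the product as the data set optimised it on its own).

B: Then go item by item. The position of the transition state?

A: The blind forecast that the transition state would be late holds: the transition state is late.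

B: The ring-closing bond?

A: On its length: the blind forecast of 1.85 Å for N6-C8 at the transition state came out 0.35 Å too long.

B: The bond from the methyl carbon to oxygen?

A: On that length: the forecast of 2.05 Å for C9-O5 came out 0.07 Å too short, which counts as a hit.

B: And the barrier?

A: On the barrier: the blind forecast of 68.0 kcal/mol for the barrier in electronic energy at B3LYP-D3/TZVP in the gas phase (above the reactant as the data set optimised it on its own) came out 36.9 kcal/mol too low.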